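Start with the step as drawn, and assume nothing beyond it: `C/[CH:9]=[CH:7]/[CH2:5][B-:4](F)(F)[N+:3](C1CC1)=[CH2:2]>>C[C@H:9]([CH2:2][N:3](C1CC1)[B:4](F)F)[CH:7]=[CH2:5]`. On the left, B4 carries two fluorine atoms and is bonded to N3 and to the methylene carbon C5. N3 bears a cyclopropyl group and is double-bonded to the methylene carbon C2. C5 is attached to C7, C7 is double-bonded to C9, and C9 bears a methyl group. As drawn, from left to right, this step is a transfer of the allyl group from boron to the imine carbon within the adduct of an allylborane with an imine, over a ring of six, giving an aminoborane.

Which bonds must change? C9-C2 forms and C5-B4 breaks. In the drawing, C7-C5 rises to a double bond, while C9-C7 and N3-C2 each drop to a single bond. Two things have to be known at the saddle point, distance and bond order, and by bond order is meant the Wiberg bond order in the IAO basis, by charge the IAO charge, at B3LYP-D3(BJ)/def2-SVP.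

What arrangement do the reacting atoms take there? At the transition state they form a ring of six atoms, in a chair. How long are the two critical bonds at that point? The optimised structure has 2.07 Å for C9-C2 and 1.82 Å for C5-B4 at the transition state. For scale, the ends of the path carry a C5-B4 distance of 1.63 Å at the reactant end of the path and a C9-C2 distance of 1.55 Å at the product end of the path.

A distance alone leaves open how far each bond has come, and the bond orders have to answer that. C9-C2 has covered 46% of the way to its product bond order at the transition state, and C5-B4 has covered 33% of the way to its product bond order. On average the two forming and breaking bonds stand at 39% of their change in bond order. What about the bonds that are drawn as switching between single and double? The same structure has a C7-C5 bond order of 1.32, a C9-C7 bond order of 1.42 and an N3-C2 bond order of 1.38.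

Where between reactant and product does this saddle point lie? This is an early transition state. Is there any intermediate to account for on the way? In the calculation, the path runs in one stage.

Only now is the energy worth asking about, and a convention comes with it: unless the sentence names something else, read every energy as electronic energy at ωB97M-V/def2-TZVP on geometries from B3LYP-D3(BJ)/def2-SVP in the gas phase and every barrier as measured from the reactant at its lowest located minimum. How high is the climb? The calculation gives a barrier of 9.5 kcal/mol above the reactant at its lowest located minimum, in electronic energy at ωB97M-V/def2-TZVP//B3LYP-D3(BJ)/def2-SVP in the gas phase. And where does the step end? The computed profile closes with a reaction energy that comes to -25.7 kcal/mol between the reactant and the product, each at its lowest located minimum, in electronic energy at ωB97M-V/def2-TZVP//B3LYP-D3(BJ)/def2-SVP in the gas phase.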